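Let us put on the board only what the forecaster could see: the structures, the bonds that change, the level, the medium and what was asked. What stayed hidden was every number of the calculation, each energy and each distance. We write the reaction as drawn: `Clc1ccc([N:3]=[N+:2]=[N-:7])cc1.CO[CH:1]=[CH2:4]>>CO[C@H:1]1[N:3](c2ccc(Cl)cc2)[N:2]=[N:7][CH2:4]1`. As drawn, from left to right, this step is a 1,3-dipolar cycloaddition of an azide to an alkene. Partner A is `[N-:7]=[N+:2]=[N:3]c1ccc(Cl)cc1`, which bears N2, N3 and N7, and partner B is `[CH2:4]=[CH:1]OC`, which bears C1 and C4. Reading the drawing, we find the methoxy group on C1, the aryl ring on N3 and N7 at the open end of the nitrogen chain. Two bonds form, N3-C1 and N7-C4. The product as drawn holds a five-membered ring.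

Now we follow the forecaster. The forecaster reasoned that the methoxy group would push electron density onto C4, which would make C4 the nucleophilic end of the alkene. It reasoned that the azide would be the acceptor, with the acceptor orbital most accessible at the terminal N7. N7-C4 would then be the short forming bond, and N3-C1 would stand clearly longer because C1 should be the less nucleophilic carbon. The forecaster judged that neither partner would bring strong activation. It reasoned that the oxygen lone pair next to C1 would stabilise partial positive charge at C1, which would keep the barrier in check. The forecaster argued that both forming bonds would still be distant from their final lengths, while the azide would already be appreciably bent. It concluded that the transition state would sit in the central region of the path.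

Now we turn to the calculation. The optimised saddle point carries a single imaginary frequency of 331i cm-1, and the path has a single stage. We measure the forming bonds next. The optimised structure has N7-C4 at 2.05 Å at the transition state. The forecast of 2.05 Å for N7-C4 came out exactly right, which counts as a hit. Its partner bond comes in with N3-C1 at 2.27 Å. The forecast of 2.38 Å for N3-C1 came out 0.11 Å too long, which counts as a hit. For comparison, the ring as closed has N3-C1 at 1.46 Å at the product end of the path and N7-C4 at 1.48 Å.

How high is the climb to that saddle point? We fix our terms: here the level is PBE0-D3(BJ)/def2-TZVP//B3LYP-D3(BJ)/def2-SVP in the gas phase, energies are told in electronic energy and a barrier is measured from the complex of the two partners, save where something else is named. Counted from the separated molecules, the calculation offers a 12.5 kcal/mol barrier above the separated molecules, in electronic energy at B3LYP-D3(BJ)/def2-SVP in the gas phase. The climb from the complex of the two partners comes out as an 18.8 kcal/mol barrier above the complex of the two partners, in electronic energy at PBE0-D3(BJ)/def2-TZVP//B3LYP-D3(BJ)/def2-SVP in the gas phase. The blind forecast of 16.5 kcal/mol for the barrier in electronic energy above the complex of the two partners at PBE0-D3(BJ)/def2-TZVP//B3LYP-D3(BJ)/def2-SVP in the gas phase came out 2.3 kcal/mol too low. Between the two ends of the path we have a reaction energy that comes to -28.0 kcal/mol between the minima at the two ends of the path, in electronic energy at PBE0-D3(BJ)/def2-TZVP//B3LYP-D3(BJ)/def2-SVP in the gas phase.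

How is the climb shared between the partners? The electronic distortion energy of partner B at B3LYP-D3(BJ)/def2-SVP in the gas phase, 7.2 kcal/mol, is smaller than that of partner A, 24.6 kcal/mol. Against that cost stands an electronic interaction energy of -19.4 kcal/mol between the two distorted partners at the transition state at B3LYP-D3(BJ)/def2-SVP in the gas phase. On the frontier orbitals, the gap from the HOMO of partner B to the LUMO of partner A at B3LYP-D3(BJ)/def2-SVP, 5.0 eV, is smaller than the gap from the HOMO of partner A to the LUMO of partner B at B3LYP-D3(BJ)/def2-SVP, 7.3 eV.

Finally, how far have the bonds come at the saddle point? Here by bond order is meant the Wiberg bond order in the IAO basis, by charge the IAO charge, at B3LYP-D3(BJ)/def2-SVP. The forming bonds carry an N3-C1 bond order of 0.24 at the transition state and an N7-C4 bond order of 0.43. Within the partners we read an N3-N2 bond order of 1.38, a C1-C4 bond order of 1.46 and an N7-N2 bond order of 2.02. N3-C1 stands at 25% of its change in bond order, and N7-C4 stands at 43% of its change in bond order. The two forming bonds have made 34% of their change in bond order on average. The blind forecast that the transition state would be central does not hold: the transition state is early.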